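The forecaster thought of boron at once on seeing this step: `COC[C:1](=[O:4])[CH2:8][B:7](C)C>>COC[C:1]([O:4][B:7](C)C)=[CH2:8]`.

As drawn, from left to right, this step is a 1,3-shift of boron from carbon to oxygen in an alpha-boryl ketone.

I read the drawing. C1 is the carbonyl carbon and O4 is its oxygen. C1 also bears the methoxymethyl group. C8 joins C1 to B7, and B7 carries two methyl groups. On the right, B7 is bonded to O4 and C8 is a methylene end. So B7-O4 forms and B7-C8 breaks. C8-C1 rises to a double bond. C1-O4 drops to a single bond. That is what the drawing gives me.

Now the reasoning from those structures. The forecaster reasoned that B7 would have an empty p orbital. That orbital should accept a lone pair from O4 while B7-C8 is still partly intact. The forecaster pictured a cyclic transition state through B7, C8, C1 and O4. It expected the two methyl groups to leave boron Lewis acidic enough for an easy contact with oxygen. The forecaster assumed that the main cost would come from closing that ring and from partly losing the carbonyl pi bond. The forecaster argued that those costs should set the barrier. The forecaster expected B7-C8 to be stretched noticeably at the transition state. It expected B7-O4 to be still long there, well beyond its final length. The forecaster concluded that both bonds would stand at about the same stage of their change and that the transition state would be central.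

I turn to the calculation now. Energies need a convention: barriers are counted from the minimum at the reactant end of the path; unless something else is named they are given in enthalpy, in the gas phase, at ωB97M-V/def2-TZVP//B3LYP-D3(BJ)/def2-SVP.

I take the climb next. The calculation gives a barrier of 7.6 kcal/mol in enthalpy above the minimum at the reactant end of the path at ωB97M-V/def2-TZVP//B3LYP-D3(BJ)/def2-SVP in the gas phase.

The blind forecast of 13.0 kcal/mol for the barrier in enthalpy above the minimum at the reactant end of the path at ωB97M-V/def2-TZVP//B3LYP-D3(BJ)/def2-SVP in the gas phase lies 5.4 kcal/mol over the calculated value.

The whole step comes to a reaction energy of -16.7 kcal/mol in enthalpy between the minima at the two ends of the path at ωB97M-V/def2-TZVP//B3LYP-D3(BJ)/def2-SVP in the gas phase.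

Now the geometry. I begin with the bond that breaks. The optimised structure has a B7-C8 distance of 1.60 Å at the reactant end of the path. Along the path I reach a B7-C8 distance of 1.86 Å at the transition state.

The forecast of 1.92 Å for B7-C8 is 0.06 Å longer than the calculated value and counts as a hit.

I move to the oxygen side. I anchor the new bond with a B7-O4 distance of 1.37 Å at the product end of the path. Stepping back along the path, I find a B7-O4 distance of 1.59 Å at the transition state.

The forecast of 1.78 Å for B7-O4 is 0.19 Å longer than the calculated value.

How far have the bonds come? I need a scale for that. Charges are IAO charges and bond orders are Wiberg bond orders in the IAO basis, at B3LYP-D3(BJ)/def2-SVP.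

I look at boron. The computed charges are 0.36 e on B7 at the reactant end of the path and 0.32 e on B7 at the transition state. I look at oxygen too. There I read -0.41 e on O4 at the reactant end of the path and -0.36 e on O4 at the transition state.

Now the bond orders. The saddle point carries a bond order of 0.68 for B7-O4 and a bond order of 0.58 for B7-C8. The carbon skeleton and the carbonyl bond come next, with a bond order of 1.30 for C8-C1 and a bond order of 1.37 for C1-O4.

I put these on a common scale. B7-O4 has covered 56% of the way to its product bond order. B7-C8 has covered 40% of the way to its product bond order. The two forming and breaking bonds have made 48% of their change in bond order on average.

I compare the two bonds directly: at the transition state, B7-C8 is less advanced than B7-O4. The computed structure also has a synchronicity of 0.83 at the transition state. Along the path the bonds change in one stage.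

The blind forecast that the transition state would be central holds: the transition state is central.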